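`CCC[NH2+:4][BH3-:8].CC(C)(F)[CH:5]=[O:7]>>CCC[NH:4][BH2:8].CC(C)(F)[CH2:5][OH:7]`

`C1CC1[NH2+:4][BH3-:8].CC(C)(F)[CH:5]=[O:7]>>C1CC1[NH:4][BH2:8].CC(C)(F)[CH2:5][OH:7]`

The pair shown is made of two reactions of a single class: from left to right as drawn, a transfer of two hydrogens from an amine borane to a carbonyl group each time.

One swap separates the two: the group on N4 is propyl in the propyl member and cyclopropyl in the cyclopropyl member. For my notes: the propyl group is an open chain of three carbons, the cyclopropyl group a ring of three carbons. The left-hand side of each reaction has two molecules. One is the amine borane, with H4 on N4 and H8 on B8, N4 formally positive and B8 formally negative. The other is an aldehyde, its carbonyl group made up of C5 and O7, with C5 attached to a carbon bearing fluorine and two methyl groups. The right-hand side also has two molecules: an uncharged one with N4 bonded to B8, and an alcohol with the former H8 on C5 and the former H4 on O7. Same bookkeeping for both members: H4-O7 and H8-C5 are the new bonds, H4-N4 and B8-H8 are lost, and C5-O7 drops to a single bond. On both sides the changed group sits on N4 itself, an atom whose bonds change. B8 is one atom further along, and C5 and O7 belong to the other molecule.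

The same structures, those optimised in the gas phase, are used in both media; the reaction energies compared are electronic ones, from the single level B3LYP-D3(BJ)/def2-SVP; either member's reaction energy is a difference between the separate, relaxed molecules of the two sides: right-hand side less left-hand side; reaction energies are ranked with their signs, the more negative being the lower, and not ranked at 1.0 kcal/mol or less apart.

In the gas phase, -25.1 kcal/mol is computed as the reaction energy of the propyl member, -25.7 kcal/mol as that of the cyclopropyl member, 0.6 kcal/mol from each other: no lower member is named.

For the reaction energy in a conductor-like polarizable continuum model of toluene the calculation returns -20.0 kcal/mol for the propyl member and -21.5 kcal/mol for the cyclopropyl member, so that the cyclopropyl member lies 1.5 kcal/mol lower.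

Subtracting the propyl member's reaction energy from the cyclopropyl member's gives the energy of a formal exchange: the cyclopropyl member's reaction forwards, the propyl member's backwards.

As the medium changes, the propyl member's reaction energy shifts by +5.1 kcal/mol, the cyclopropyl member's by +4.2 kcal/mol; with its sign, the difference is -0.6 kcal/mol before and -1.5 kcal/mol after the change, 0.9 kcal/mol apart.

From 249 reactions of this class 271 pairs were formed and counted: a reaction energy shifts by 5.8 kcal/mol in the median, a difference by 0.4 kcal/mol (sizes only); eight in ten differences change by 0.7 kcal/mol at most; a lower member can be named in the gas phase in 198 pairs: in the conductor-like model of toluene the same member is lower in 190, the other in none, and the call is too close in 8; this pair was itself counted.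

Looking ahead to the next pair of this class, take the difference as it stands in the gas phase and use that value in the conductor-like model of toluene: eight pairs out of ten stay within 0.7 kcal/mol; of the 198 ranked pairs the ranking survives in 190; for a single reaction energy the median shift is 5.8 kcal/mol, two times the difference's 0.4 kcal/mol or more; the counts compare one setting with the other and give no verdict on the continuum model.

The rule, applied to this pair, misses by 0.9 kcal/mol, outside the 0.7 kcal/mol allowed; in the gas phase no lower member can be named, while in the conductor-like model of toluene the cyclopropyl member lies lower.

How often such an estimate holds was counted on some computed cases of the class; for further cases it may hold less often.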